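On seeing the structures, the forecaster thought of a four-centre fragmentation that should be costly. The reactant is `C=[CH:7][CH:2](C)[C:4](=[O:9])[NH:5]O`, and the products are `C[CH:2]=[C:4]=[O:9]` and `C=[CH:7][NH:5]O`. What has to change can be read off the drawings: C2-C7 breaks, N5-C4 breaks, and N5-C7 forms. The four reacting atoms C7, C2, C4 and N5 make a ring of four at the transition state.

What would set the height of the barrier? The forecaster reasoned that two strong single bonds would have to be given up before the new bonding could pay for them. It reasoned that the overlap for the new nitrogen-carbon bond should be poor in so tight a ring. The methyl group and the hydroxyl group were expected to help only slightly. From these points the forecaster expected a large barrier.

How long would the breaking bonds be at the saddle point? The forecaster expected C2-C7 to be stretched beyond a single bond. It reasoned that N5-C4 would break more reluctantly because of its partial double-bond character, so that this bond should be stretched by a smaller amount.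

Where would the transition state stand between the two sides? The forecaster reasoned that giving up the amide linkage and making a cumulene should cost energy, and that this should put the transition state late.

Now the calculation, and geometry comes before energy. What are the three distances in the ring? The saddle point shows N5-C7 at 1.69 Å and C2-C7 at 1.91 Å and N5-C4 at 1.56 Å at the transition state.

Distances alone do not say how much bonding remains. A definition is needed here: by bond order is meant the Wiberg bond order in the IAO basis, by charge the IAO charge, at B3LYP-D3(BJ)/def2-SVP on the data set's geometries. The calculation gives N5-C7 with a bond order of 0.63 at the transition state, C2-C7 with a bond order of 0.56 and N5-C4 with a bond order of 0.77. On the two breaking bonds: the bond order of C2-C7 at the transition state, 0.56, is smaller than that of N5-C4, 0.77. How far has each bond come? On the new bond, N5-C7 has made 55% of its change in bond order at the transition state. On the two that are given up, C2-C7 has made 45% of its change in bond order, and N5-C4 has made 38% of its change in bond order. For the three as a group, on average the three forming and breaking bonds stand at 46% of their change in bond order. The calculation also gives a synchronicity of 0.90 at the transition state.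

What about the bonds that stay but alter? The calculation gives C2-C4 with a bond order of 1.15 at the transition state and C4-O9 with a bond order of 1.81. And where does the charge sit in the ring? The calculation puts -0.24 e on C2 and 0.42 e on C4.

Before any energy is quoted, one must know what it refers to: barriers are counted from the reactant as the data set optimised it on its own; unless something else is named they are given in electronic energy, in the gas phase, at B3LYP-D3/TZVP. The energies are the RGD1 data set's own, at B3LYP-D3/TZVP; the set assigned the saddle point to this reaction with a trained classifier and reports no path followed from it at a DFT level; bond orders and charges are ours, at B3LYP-D3(BJ)/def2-SVP on the data set's geometries. How high is the saddle point? The calculation gives a barrier of 86.7 kcal/mol in electronic energy at B3LYP-D3/TZVP in the gas phase (above the reactant as the data set optimised it on its own). What do the two sides differ by? The calculation gives a reaction energy of 36.4 kcal/mol in electronic energy at B3LYP-D3/TZVP in the gas phase (between the molecules of the two sides, each as the data set optimised it on its own). And for the back reaction it gives a reverse barrier of 50.3 kcal/mol in electronic energy at B3LYP-D3/TZVP in the gas phase (above the separate products, each as the data set optimised it on its own).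

That leaves the four guesses, one at a time. On the height: the blind forecast of 60.0 kcal/mol for the barrier in electronic energy at B3LYP-D3/TZVP in the gas phase (above the reactant as the data set optimised it on its own) came out 26.7 kcal/mol too low. On the carbon-carbon bond that is given up: the blind forecast of 2.10 Å for C2-C7 at the transition state came out 0.19 Å too long. On the amide bond: the forecast of 1.90 Å for N5-C4 came out 0.34 Å too long. On the place of the saddle point between the two sides: the blind forecast that the transition state would be late does not hold: this is a central transition state.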